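`CCOC(=O)[C:9]1=[C:3](C(F)(F)F)[N:7](C)[C:2](=[O:8])[C:6]1=O>>CCOC(=O)[C:9](/[C:3](C(F)(F)F)=[N:7]/C)=[C:6]=O.[C-:2]#[O+:8]`

`CC(=O)N(C)[C:9]1=[C:3](C(F)(F)F)[N:7](C)[C:2](=[O:8])[C:6]1=O>>CC(=O)N(C)[C:9](/[C:3](C(F)(F)F)=[N:7]/C)=[C:6]=O.[C-:2]#[O+:8]`

As drawn, from left to right, either reaction is a loss of carbon monoxide from a pyrrole-2,3-dione to an imidoylketene.

In both reactions the ring and the changes to its bonds are the same. Each reactant is a five-membered ring of one nitrogen and four carbons. Around the ring run N7, C2, C6, C9 and C3. N7 carries a methyl group, C2 and C6 are neighbouring carbonyl carbons, O8 is the oxygen on C2, C3 carries a trifluoromethyl group, and a double bond joins C3 to C9. Two bonds break, N7-C2 and C2-C6, and both end at C2. No bond forms between atoms that were apart. C2 and O8 leave the ring as carbon monoxide, drawn with a triple bond between them. In the open chain that remains, N7-C3 rises to a double bond, C9-C3 drops to a single bond, and C6-C9 rises to a double bond. C6 keeps its oxygen as the carbonyl end of the ketene, and N7 and C3 keep their methyl and trifluoromethyl groups on the imine.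

The one group that is changed stands on C9. The ethoxycarbonyl member has an ethoxycarbonyl group there, bonded through its carbonyl carbon. The acetyl(methyl)amino member has an acetyl(methyl)amino group there, bonded through its nitrogen. C9 is in neither bond that breaks. It is bonded to C6, one end of C2-C6, and it is an end of both C6-C9 and C9-C3.

Which barrier is the lower is said only for gaps over 1.0 kcal/mol; the zero of both barriers is the reactant at its lowest located minimum; one set of geometries, from the gas phase, serves both media; the kind of energy and the level stay the same throughout: electronic energy, at B3LYP-D3(BJ)/def2-SVP.

In the gas phase one finds a barrier of 43.3 kcal/mol for the ethoxycarbonyl member and of 49.8 kcal/mol for the acetyl(methyl)amino member; the gap is 6.5 kcal/mol, and the lower barrier is the ethoxycarbonyl member's.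

In a conductor-like polarizable continuum model of acetonitrile the calculation gives 46.9 kcal/mol for the ethoxycarbonyl member and 53.2 kcal/mol for the acetyl(methyl)amino member, a gap of 6.3 kcal/mol with the ethoxycarbonyl member as the lower.

The ethoxycarbonyl member's barrier moves by +3.6 kcal/mol from the gas phase to the conductor-like model of acetonitrile, the acetyl(methyl)amino member's by +3.4 kcal/mol; taken as the acetyl(methyl)amino member's barrier less the ethoxycarbonyl member's, the gap is +6.5 kcal/mol in the gas phase and +6.3 kcal/mol in the conductor-like model of acetonitrile, a move of 0.2 kcal/mol.

For the 218 pairs counted in this class, which 155 reactions make up, a barrier's move has a median size of 5.0 kcal/mol, a gap's move one of 0.6 kcal/mol, and eight of ten gaps move by no more than 1.5 kcal/mol; among the 152 pairs with a called gap in the gas phase the order is the same in the conductor-like model of acetonitrile for 138, the other way round for none and too close to call for 14; this pair is among those counted.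

Turning to a further pair of the class, carry the gap over from the gas phase to the conductor-like model of acetonitrile unchanged and allow 1.5 kcal/mol, which covers eight cases of ten; against a gap's 0.6 kcal/mol, a barrier's own median move is 5.0 kcal/mol: twice as much or more; none of these numbers says how accurate the continuum model is.

Here the gap moves by 0.2 kcal/mol, which is within the allowance of 1.5 kcal/mol; the ethoxycarbonyl member has the lower barrier in the gas phase and in the conductor-like model of acetonitrile alike: the order holds.

How often such an estimate holds was counted on some computed cases of the class; for further cases it may hold less often.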